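I start with what is drawn. The propyl member is `CCC[C@H:4]1[CH2:5][C:7](=O)[O:2]1` and the dimethylcarbamoyl member is `CN(C)C(=O)[C@H:4]1[CH2:5][C:7](=O)[O:2]1`. Both are lactones with a four-membered ring. I go round the ring atoms. C4 bears the varied group and one hydrogen. C5 is a plain methylene. C7 is the ring carbonyl carbon. O2 is the ring oxygen, and it joins C7 to C4. The step written out for the propyl member is `CCC[C@H:4]1[CH2:5][C:7](=O)[O:2]1>>CCC[CH:4]=[CH2:5].O=[C:7]=[O:2]`. Two bonds break: C5-C7 and C4-O2. C5-C4 rises to a double bond. O2-C7 rises to a double bond as well, and carbon dioxide leaves. So C4 is a reacting atom, and the varied group stands directly on it. In one member that group is a propyl chain. In the other a carbonyl carbon is attached to C4, and that carbonyl carries the dimethylamino nitrogen. Nothing else differs.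

Before I reason on, one convention: charges are IAO charges and bond orders are Wiberg bond orders in the IAO basis, at B3LYP-D3(BJ)/def2-SVP.

What would the change do? The forecaster reasoned that C4-O2 would stretch furthest and that C4 would carry positive charge at the transition state. It reasoned that a propyl group should support that charge a little. The forecaster expected the carbonyl next to C4 to be a poor neighbour for such a charge. It thought the nitrogen lone pair could not reach C4 through the carbonyl carbon. Conjugation with the forming double bond should recover only part of that cost, since that bond would still be unfinished at the transition state. The forecaster concluded that the propyl member should have the lower barrier and that amide conjugation should keep the gap in check.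

What follows is electronic energy at ωB97M-V/def2-TZVP on geometries from B3LYP-D3(BJ)/def2-SVP in the gas phase wherever nothing else is named, with each barrier counted from the reactant at its lowest located minimum. On the order of the two members, the blind forecast that the propyl member would have the lower barrier holds: the barrier in electronic energy above the reactant at its lowest located minimum at ωB97M-V/def2-TZVP//B3LYP-D3(BJ)/def2-SVP in the gas phase for the dimethylcarbamoyl member, 44.5 kcal/mol, is higher than that for the propyl member, 40.5 kcal/mol. The blind forecast of 3.0 kcal/mol for the gap by which the propyl member would lie below the other, both barriers taken in electronic energy above the reactant at its lowest located minimum at ωB97M-V/def2-TZVP//B3LYP-D3(BJ)/def2-SVP in the gas phase, came out 1.0 kcal/mol too small, which counts as a hit. From one member to the other, the barrier in electronic energy above the reactant at its lowest located minimum at ωB97M-V/def2-TZVP//B3LYP-D3(BJ)/def2-SVP in the gas phase of the dimethylcarbamoyl member lies 4.0 kcal/mol above that of the propyl member.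

Next I look inside each transition state. The group stands on C4, and C4-O2 is the bond to ask about. I set it against C5-C7 in each member. I begin with the propyl chain. C4-O2 is further along than C5-C7 at the transition state of the propyl member. Then the dimethylcarbamoyl group. At the transition state of the dimethylcarbamoyl member, C4-O2 is further along than C5-C7.

I take the shares of bond change and the other ring atoms now. The two members are about the same in the share of its change in bond order that C5-C7 has made, the share of its change in bond order that C4-O2 has made, the charge on C5, the charge on O2 and the charge on C7, all at the transition state. That leaves C4, the atom that bears the group. The charge on C4 at the transition state of the propyl member, 0.12 e, is more positive than that at the transition state of the dimethylcarbamoyl member, 0.06 e.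

Where does each saddle point sit along the path? The transition state is central in both members. Now I go to where the step ends, with carbon dioxide gone. The reaction energy in electronic energy between the separate, relaxed molecules of the two sides at ωB97M-V/def2-TZVP//B3LYP-D3(BJ)/def2-SVP in the gas phase for the dimethylcarbamoyl member, -8.8 kcal/mol, is lower than that for the propyl member, -6.2 kcal/mol.

One more pair of barriers remains. The barrier in electronic energy above the reactant at its lowest located minimum at B3LYP-D3(BJ)/def2-SVP in the gas phase for the dimethylcarbamoyl member, 38.4 kcal/mol, is higher than that for the propyl member, 36.0 kcal/mol.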